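`C/[N+:7]([CH2-:1])=[CH:9]/c1ccc(F)cc1.Cl[C:4]#[CH:2]>>C[N:7]1[CH2:1][C:4](Cl)=[CH:2][C@H:9]1c1ccc(F)cc1`

`C/[N+:7]([CH2-:1])=[CH:9]/c1ccc(F)cc1.CS[C:4]#[CH:2]>>CS[C:4]1=[CH:2][C@@H:9](c2ccc(F)cc2)[N:7](C)[CH2:1]1`

Taken from left to right as drawn, the one reaction is a 1,3-dipolar cycloaddition of an azomethine ylide to an alkyne and so is the other.

Single change between the two: the group on C4, a chloro group in the chloro member and a methylthio group in the methylthio member. Left-hand side, both members: the same ylide plus a terminal alkyne. In the ylide, N7 carries the positive formal charge and a methyl group, C1 is a methylene end with the negative formal charge, and N7 is double-bonded to C9, a carbon bearing one hydrogen and the fluorophenyl ring. In the alkyne, C2 has its hydrogen and is triple-bonded to C4. Right-hand side, both members: one neutral molecule with a ring of five atoms, running N7, C1, C4, C2, C9. New on the right: C9-C2 and C1-C4, two bonds joining the partners. No link between two atoms is gone outright. C2-C4 drops to a double bond, C9-N7 drops to a single bond, and the formal charges on N7 and C1 are gone. Where the group sits: on C4 on both sides, directly on an atom whose bonds change. On the left, C4 is the substituted end of the triple bond. On the right, C4 is the ring carbon joined to C1 by the new bond and to C2 by the double bond. Next to C4 stands C2, an atom of the other new bond. The chloro member's group is attached through chlorine, the methylthio member's through sulfur, with the methyl on that sulfur.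

A difference of 1.0 kcal/mol or less is too close to call; above that, the lower reaction energy is the more negative or less positive one; gas phase and electronic energy are common to the four reaction energies; structures are not part of the comparison: reactants and products are those optimised at B3LYP-D3(BJ)/def2-SVP for both levels; right-hand side less left-hand side, taken between the separate, relaxed molecules of the two sides: that is either member's reaction energy.

The reaction energies at B3LYP/def2-SVP are -82.2 kcal/mol (the chloro member) and -76.6 kcal/mol (the methylthio member): a difference of 5.6 kcal/mol, and the chloro member lies lower.

At B3LYP-D3(BJ)/def2-SVP the reaction energy of the chloro member is -88.9 kcal/mol and that of the methylthio member -84.5 kcal/mol: a difference of 4.4 kcal/mol, and the chloro member lies lower.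

Run the methylthio member's reaction forwards and the chloro member's backwards, on paper: the energy of that exchange is the methylthio member's reaction energy less the chloro member's.

The shifts from B3LYP/def2-SVP to B3LYP-D3(BJ)/def2-SVP are -6.7 kcal/mol (the chloro member) and -7.9 kcal/mol (the methylthio member); with its sign, the difference is +5.6 kcal/mol before and +4.4 kcal/mol after the change, 1.2 kcal/mol apart.

The count for this class covers 545 pairs built from 374 reactions: one reaction energy shifts by 7.2 kcal/mol and a pair's difference by 0.6 kcal/mol (median sizes); in eight pairs out of ten the difference changes by 1.1 kcal/mol at most; for the 483 pairs that can be ranked at B3LYP/def2-SVP, the ranking at B3LYP-D3(BJ)/def2-SVP is the same in 462, reversed in none and too close to call in 21; this pair was itself counted.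

Looking ahead to the next pair of this class, take the difference at B3LYP-D3(BJ)/def2-SVP to be its value at B3LYP/def2-SVP: within 1.1 kcal/mol of that value eight times out of ten; of the 483 ranked pairs the ranking survives in 462; single reaction energies are shifted at least twice as much, 7.2 kcal/mol against 0.6 kcal/mol in the median; the 1.1 kcal/mol reflects how the differences scatter, not how accurate either level is.

Held against that rule, this pair's difference changes by 1.2 kcal/mol, outside the rule's 1.1 kcal/mol; the ranking is the same both times: the chloro member lies lower at B3LYP/def2-SVP and at B3LYP-D3(BJ)/def2-SVP.

How often such an estimate holds was counted on some computed cases of the class; for further cases it may hold less often.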